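`O=[C:4]1[CH2:8][CH:9]=[CH:7][C@H:1](C2CCCC2)[O:5]1>>O=[C:4]=[O:5].C1CCC(/[CH:1]=[CH:7]\[CH:9]=[CH2:8])C1`

`O=[C:4]1[CH2:8][CH:9]=[CH:7][C@H:1](c2ncco2)[O:5]1>>O=[C:4]=[O:5].c1coc(/[CH:1]=[CH:7]\[CH:9]=[CH2:8])n1`

The pair shown is made of two reactions of a single class: from left to right as drawn, a retro-hetero-Diels-Alder loss of carbon dioxide from a 3,6-dihydro-2-pyranone to a diene each time.

The cyclopentyl member and the oxazol-2-yl member share one six-membered ring on the left-hand side: C4, C8, C9, C7, C1 and O5, with a carbonyl oxygen on C4 and a double bond between C9 and C7. C8 is a methylene carbon; C1 carries one hydrogen and the group. The right-hand side of each holds two separate molecules: carbon dioxide, made of C4, O5 and the carbonyl oxygen, and an open-chain diene running C1, C7, C9, C8. The ring is gone. Two bonds are lost: C8-C4 breaks and C1-O5 breaks. C8-C9 rises to a double bond, C7-C1 rises to a double bond and O5-C4 rises to a double bond, while C9-C7 drops to a single bond.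

The one group that changes is on C1: a saturated all-carbon ring in the cyclopentyl member, and an oxazole ring, joined through the carbon between its nitrogen and its oxygen, in the oxazol-2-yl member. On the left-hand side that group is on an atom whose bonds change, the carbon that holds O5. On the right-hand side it is on the same atom, now the diene's end carbon, double-bonded to C7. Carbon dioxide carries none of it.

Structures are not part of the comparison: reactants and products are the gas-phase ones in both media; lower means more negative or less positive, and a lower member is named only where the two differ by more than 1.0 kcal/mol; the level B3LYP-D3(BJ)/def2-SVP and electronic energy are common to the four reaction energies; both reaction energies are defined alike: the difference between the separate, relaxed molecules of the two sides, with the left-hand side subtracted.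

For the reaction energy in the gas phase the calculation returns 4.9 kcal/mol for the cyclopentyl member and -5.7 kcal/mol for the oxazol-2-yl member: the oxazol-2-yl member is lower in reaction energy by 10.6 kcal/mol.

The reaction energies in a conductor-like polarizable continuum model of acetonitrile are 7.8 kcal/mol (the cyclopentyl member) and -2.3 kcal/mol (the oxazol-2-yl member); the two differ by 10.1 kcal/mol, with the oxazol-2-yl member the lower.

The difference, the oxazol-2-yl member's reaction energy less the cyclopentyl member's, is what a formal exchange would cost or give: the oxazol-2-yl member's reaction forwards together with the cyclopentyl member's backwards.

The cyclopentyl member's reaction energy shifts by +2.9 kcal/mol between the gas phase and the conductor-like model of acetonitrile; the oxazol-2-yl member's shifts by +3.4 kcal/mol; the difference was -10.6 kcal/mol and becomes -10.1 kcal/mol: a change of 0.5 kcal/mol.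

For this class the count runs over 300 pairs, which draw on 247 reactions: 0.5 kcal/mol is the median size of a difference's change, 3.2 kcal/mol that of a reaction energy's shift; in eight pairs out of ten the change is 1.0 kcal/mol or less; 215 pairs can be ranked in the gas phase, and in the conductor-like model of acetonitrile the ranking is unchanged in 198, reversed in 1 and lost, as too close, in 16; that count includes this pair.

On a further pair from this class, estimate the difference in the conductor-like model of acetonitrile by the one in the gas phase; eight times out of ten the two lie within 1.0 kcal/mol; the lower member stays the lower in 198 of 215 pairs that can be ranked; single reaction energies are shifted at least twice as much, 3.2 kcal/mol against 0.5 kcal/mol in the median; the counts compare one setting with the other and give no verdict on the continuum model.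

Held against that rule, this pair's difference changes by 0.5 kcal/mol, within the rule's 1.0 kcal/mol; the oxazol-2-yl member stays the lower member, in the gas phase and in the conductor-like model of acetonitrile.

How often such an estimate holds was counted on some computed cases of the class; for further cases it may hold less often.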